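`CC(=O)OC[N+:8]([BH-:1](C)C)=[C:4](C)C>>CC(=O)OC[N:8]([B:1](C)C)[CH:4](C)C`

`COC[N+:8]([BH-:1](C)C)=[C:4](C)C>>COC[N:8]([B:1](C)C)[CH:4](C)C`

The two reactions drawn here belong to one class: read from left to right, each is a hydride shift from boron to carbon in the Lewis adduct of a borane and an imine.

The single change between the two structures is the group on N8: the acetoxymethyl member carries an acetoxymethyl group there, the methoxymethyl member a methoxymethyl group. In each group a methylene carbon is bonded to N8 and to an oxygen atom; that oxygen bears an acetyl group in the acetoxymethyl member and a methyl group in the methoxymethyl member. The rest of the two reactants is identical. Boron atom B1 carries two methyl groups and the hydrogen H1, is bonded to N8 and has a formal negative charge. N8 has a formal positive charge and a double bond to C4, and C4 bears two methyl groups. In both reactions the B1-H1 bond breaks and the H1-C4 bond forms, so H1 ends on carbon. C4-N8 drops to a single bond. The varied group stands directly on N8, an atom of the C4-N8 bond and a neighbour of both B1 and C4; its oxygen lies further off. Each product is a neutral aminoborane: B1 is three-coordinate, and N8 bears B1, the varied group and the isopropyl group built around C4.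

Both kinds of energy rest on the geometries computed at B3LYP-D3(BJ)/def2-SVP, and the harmonic frequencies are computed there too; the level B3LYP-D3(BJ)/def2-SVP and the gas phase hold for every barrier here; both members' barriers are counted from the reactant at its lowest located minimum; a gap is called only where it is larger than 1.0 kcal/mol; the zero-point-corrected energy is the electronic energy plus the zero-point energy of the harmonic vibrations. The barriers in electronic energy are 22.7 kcal/mol for the acetoxymethyl member and 23.9 kcal/mol for the methoxymethyl member: the acetoxymethyl member has the lower one, by 1.2 kcal/mol. In the zero-point-corrected energy the calculation gives 21.3 kcal/mol for the acetoxymethyl member and 22.6 kcal/mol for the methoxymethyl member: the acetoxymethyl member has the lower one, by 1.3 kcal/mol. Going from electronic energy to the zero-point-corrected energy, the barrier of the acetoxymethyl member moves by -1.4 kcal/mol, that of the methoxymethyl member by -1.3 kcal/mol; taken as the methoxymethyl member's barrier less the acetoxymethyl member's, the gap is +1.2 kcal/mol in electronic energy and +1.3 kcal/mol in the zero-point-corrected energy, a move of 0.1 kcal/mol. With 115 pairs of 80 reactions of this class counted, 1.3 kcal/mol is the median size of a barrier's move and 0.3 kcal/mol that of a gap's; eight of ten gaps move by 0.4 kcal/mol or less; among the 75 pairs with a called gap in electronic energy the order is the same in the zero-point-corrected energy for 72, the other way round for none and too close to call for 3; this pair is one of those counted. Where a further pair of the class comes in, what the gap is in electronic energy serves as the estimate in the zero-point-corrected energy, and 0.4 kcal/mol is what eight of ten keep within; the barriers themselves move at least twice as far: 1.3 kcal/mol in the median against 0.3 kcal/mol; these numbers leave aside how near the harmonic treatment comes to the truth. This pair's gap moves by 0.1 kcal/mol, within the 0.4 kcal/mol that eight of ten keep; the acetoxymethyl member has the lower barrier in electronic energy and in the zero-point-corrected energy alike: the order holds.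

How often such an estimate holds was counted on some computed cases of the class; for further cases it may hold less often.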